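I start with what is drawn. One partner is `Cl[C:1]#[N+:7][O-:9]`. It is a chain of three reacting atoms, C1, N7 and O9. C1 carries a chlorine. N7 has the formal positive charge, O9 the formal negative one. The other partner is `C[C:3](C)=[CH2:2]`. C3 bears two methyl groups. C2 is a plain methylene end.

Now the product, `C[C:3]1(C)[C:1](Cl)=[N:7][O:9][CH2:2]1`. I trace the ring atom by atom: C3, C1, N7, O9, C2, and back to C3. That makes a ring of five atoms. C1 keeps its chlorine. C3 keeps both methyl groups and now has four carbon neighbours and no hydrogen.

I list the bonds. C1-C3 forms. O9-C2 forms. C1-N7 is drawn triple in the starting chain and double in the ring. C3-C2 drops to a single bond. No drawn bond breaks outright. So the chlorine-bearing carbon goes to the dimethyl carbon, and the oxygen goes to the methylene end.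

My questions are these. Where do the atoms stand at the start of the stretch in which the bonds change, and what is the energy there? Where on that stretch does the transition state lie? How high is it? Do the bonds change in one go or in separate phases? Where does each new bond reach its midpoint?

I need conventions before any number. For the energies, energies are given in electronic energy at B3LYP-D3(BJ)/def2-SVP in the gas phase, unless something else is named, and a barrier is counted from the complex of the two partners. For the rest, the bond orders are of Wiberg's kind, in the IAO basis and the charges are IAO charges.

I go to the reactant end and look at the two gaps that must close, carbon to carbon and oxygen to carbon. The calculation finds that at 2% of the stretch of the path in which the bonds change the electronic energy at B3LYP-D3(BJ)/def2-SVP in the gas phase is 8.1 kcal/mol above the complex of the two partners, with C1-C3 at 2.62 Å (bond order 0.06), O9-C2 at 2.62 Å (0.06).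

Next I look for the top. In the calculation, the transition state lies at 28% of the stretch of the path in which the bonds change. Judged by how far the bond changes have come, the transition state is early. At this saddle point the reacting atoms form a ring of five atoms.

How high is it? The path's own answer is a barrier of 12.0 kcal/mol in electronic energy above the complex of the two partners at B3LYP-D3(BJ)/def2-SVP in the gas phase. Single-point energies on the same geometries yield a barrier of 15.4 kcal/mol in electronic energy above the complex of the two partners at ωB97M-V/def2-TZVP//B3LYP-D3(BJ)/def2-SVP in the gas phase.

Now the shape of the whole change. I ask whether any intermediate phase shows up between the two ends. Along the path the bonds change in one stage.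

Then the midpoints of the two new bonds, each taken by itself. For the carbon-carbon contact, C1-C3 is half changed at 47% of the stretch of the path in which the bonds change. For the oxygen-carbon contact, O9-C2 is half changed at 53% of that stretch.

I want one more look at the molecule, at a place between those two marks. There I check the same two distances, their bond orders, and the energy. The computed path shows that at 49% of the stretch of the path in which the bonds change the electronic energy at B3LYP-D3(BJ)/def2-SVP in the gas phase is 7.1 kcal/mol above the complex of the two partners, with C1-C3 at 2.05 Å (bond order 0.51), O9-C2 at 2.19 Å (0.43).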